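I start with what is drawn. The reactant is `[H]/N=[C:9]1\[C-:2](O)[C@@H:1](O)[NH2+:5]1`. A ring holds C1, C2, C9 and N5. C1 bears a hydroxyl group and a hydrogen. C2 bears a hydroxyl group and the formal negative charge. C9 bears the exocyclic imine nitrogen. N5 bears two hydrogens and the formal positive charge, and it sits between C1 and C9.

The product is `[H]/N=[C:9](\[C:2](O)=[CH:1]/O)[NH2:5]`. It is an open chain. N5 is still attached to C9, now as a neutral amino group. So the bond that goes is clear. N5-C1 breaks. C2-C1 rises to a double bond. Both formal charges are gone in the product as drawn. At the saddle point the reacting atoms form a ring of four atoms.

The saddle point and the minima on both sides were optimised at B3LYP-D3(BJ)/def2-SVP. The other two levels are single points on those geometries.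

Now my questions. How high is the climb to open the ring? How many kilocalories does that number move when the level changes?

I need a convention for what comes next: energies are given in electronic energy at B3LYP-D3(BJ)/def2-SVP in the gas phase, unless something else is named, and a barrier is counted from the minimum at the reactant end of the path.

I turn to the shifts. The calculation finds that in electronic energy in the gas phase, the change from B3LYP-D3(BJ)/def2-SVP to M06-2X/def2-TZVP//B3LYP-D3(BJ)/def2-SVP raises the barrier, counted from the minimum at the reactant end of the path, by 3.9 kcal/mol. For the other level the calculation finds that in electronic energy in the gas phase, the change from B3LYP-D3(BJ)/def2-SVP to ωB97M-V/def2-TZVP//B3LYP-D3(BJ)/def2-SVP raises the barrier, counted from the minimum at the reactant end of the path, by 2.6 kcal/mol.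

Now the barriers themselves, in the same order of levels. The calculation finds that, with the saddle point and the minima on both sides kept as optimised at B3LYP-D3(BJ)/def2-SVP, the barrier in electronic energy above the minimum at the reactant end of the path in the gas phase comes to 12.1 kcal/mol at B3LYP-D3(BJ)/def2-SVP, 16.0 kcal/mol at M06-2X/def2-TZVP and 14.7 kcal/mol at ωB97M-V/def2-TZVP.

What remains is where the open chain ends up in energy. At the geometry's own level the calculation gives a -50.9 kcal/mol reaction energy in electronic energy between the minima at the two ends of the path at B3LYP-D3(BJ)/def2-SVP in the gas phase. Next the calculation gives a -48.1 kcal/mol reaction energy in electronic energy between the minima at the two ends of the path at M06-2X/def2-TZVP//B3LYP-D3(BJ)/def2-SVP in the gas phase. And the third calculation gives a -47.3 kcal/mol reaction energy in electronic energy between the minima at the two ends of the path at ωB97M-V/def2-TZVP//B3LYP-D3(BJ)/def2-SVP in the gas phase.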